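I begin with the drawn structures: `c1([C:8](/[CH:9]=[CH:6]/CCc2ccccc2)=O)ccsc1.OCC[S-:3]>>s1ccc(c1)/[C:8]([O-])=[CH:9]\[C@H:6]([S:3]CCO)CCc1ccccc1`

On the left I see two partners. In the substrate, C8 is bonded to an oxygen, to a five-membered ring that holds a sulfur atom, and to C9. C9 is double-bonded to C6. C6 bears a chain of two methylene groups capped by a phenyl ring. In the hydroxyethanethiolate, S3 has a formal negative charge, and a two-carbon chain joins it to a hydroxyl group. On the right I see one molecule. S3 is bonded to C6, and the formal negative charge stands on the oxygen at C8. I commit to the changes. C6-S3 forms. C9-C6 turns into a single bond. C8-C9 becomes double, and the double bond from C8 to its oxygen becomes single.

This is a conjugate addition of a thiolate to an unsaturated carbonyl compound.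

I take up a blind forecast now. The forecaster was shown the drawings, the bonds that change, the method and what was asked, but no number. The forecaster reasoned that the enolate would be a harder anion than the thiolate, and mistook it for the more localized one, though the enolate's charge is shared between the oxygen at C8 and the carbon C9 while the thiolate's sits on S3. It expected the step to be close to thermoneutral. It assumed that the gas phase would charge no large penalty for freeing the charge on sulfur. The forecaster judged that both points should bear on the height of the barrier. The forecaster reasoned that C6-S3 would stay long at the saddle point, since sulfur bonds would be long and anionic additions of this type would occur at considerable separation.

Now I turn to the calculation. A neural network potential named OrbMol v2 supplied both energies and geometries. The potential was trained to match ωB97M-V/def2-TZVPD. A small network trained on related steps at the potential's target DFT level corrected geometries and energies alike. Gas-phase electronic energy is meant, counted from the complex of both partners.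

How high is the climb? The computation finds a 3.4 kcal/mol barrier. The blind forecast of 7.0 kcal/mol for the barrier turned out 3.6 kcal/mol too high. For the step as a whole, I write down a -3.3 kcal/mol reaction energy, from the first minimum to the last. At this level and from this start, the step is more downhill than the forecaster's guess of close to thermoneutral. The start is one located arrangement of the partners, in one conformer, which need not be the lowest.

Next I want the bonds themselves. Charges and Wiberg bond orders were taken from GFN2-xTB. I set down C6-S3 with a bond order of 0.36 in the transition state, C9-C6 with a bond order of 1.52 and C8-C9 with a bond order of 1.22.

What about the charge on each partner? The hydroxyethanethiolate has given up electron density at the transition state, and the substrate has taken up electron density at the transition state.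

One question remains for me: how long is the new bond? I note a C6-S3 separation of 1.90 Å at the product end. Against that stands a C6-S3 distance of 2.49 Å in the transition state. The guess of 2.40 Å for C6-S3 ended up 0.09 Å too short. A hydrogen bond that is not drawn joins a hydroxyl hydrogen to an oxygen at the end. The saddle point lies below the separated partners.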